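Two formate esters, `C[C@H:6]([CH2:4][O:1][CH:9]=[O:3])C1CC1` and `C[C@H:6]([CH2:4][O:1][CH:9]=[O:3])c1ccc([N+](=O)[O-])cc1`, differ in one group. In both, C6 carries a methyl group, the hydrogen H6 and the methylene carbon C4, and C4 is joined to the ester oxygen O1; the fourth group on C6 is cyclopropyl in the first ester and 4-nitrophenyl in the second. The cyclopropyl member reacts as `C[C@@H:6](C1CC1)[CH2:4][O:1][CH:9]=[O:3]>>C[C:6](C1CC1)=[CH2:4].[O:1]=[CH:9][OH:3]`, and the 4-nitrophenyl member has the same reacting atoms. H6-O3 forms, H6-C6 breaks and C4-O1 breaks, and an alkene and formic acid come apart as separate molecules. C6-C4 and O1-C9 rise to double bonds and C9-O3 drops to a single bond in the same step. At the transition state the reacting atoms form a ring of six atoms. The one change thus sits directly on C6, an atom that loses a bond.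

From the structures, the forecaster pictured some negative character on C6 at the transition state. It reasoned that a 4-nitrophenyl group would stabilize that charge through the ring and its nitro group. It also expected the group to conjugate with the forming double bond, and it expected part of the product's stabilization to be felt at the transition state. The cyclopropyl group was expected to do nothing for negative character on C6 and to be a poorer conjugating partner. The forecaster expected the 4-nitrophenyl member to have the lower barrier. It reasoned that the effect would be diluted in the cyclic transition state and that this would limit the gap between the barriers.

In what comes next, unless the sentence names something else, read every energy as electronic energy at ωB97M-V/def2-TZVP on geometries from B3LYP-D3(BJ)/def2-SVP in the gas phase and every barrier as measured from the reactant at its lowest located minimum. On the order of the pair, the blind forecast that the 4-nitrophenyl member would have the lower barrier holds: the barrier in electronic energy above the reactant at its lowest located minimum at ωB97M-V/def2-TZVP//B3LYP-D3(BJ)/def2-SVP in the gas phase for the cyclopropyl member, 54.2 kcal/mol, is higher than that for the 4-nitrophenyl member, 51.0 kcal/mol. In the calculation, the barrier in electronic energy above the reactant at its lowest located minimum at ωB97M-V/def2-TZVP//B3LYP-D3(BJ)/def2-SVP in the gas phase of the cyclopropyl member lies 3.2 kcal/mol above that of the 4-nitrophenyl member. On the size of that gap, the blind forecast of 3.0 kcal/mol for the gap by which the 4-nitrophenyl member would lie below the other, both barriers taken in electronic energy above the reactant at its lowest located minimum at ωB97M-V/def2-TZVP//B3LYP-D3(BJ)/def2-SVP in the gas phase, came out 0.2 kcal/mol too small, which counts as a hit. In the geometry calculation itself, the barrier in electronic energy above the reactant at its lowest located minimum at B3LYP-D3(BJ)/def2-SVP in the gas phase for the 4-nitrophenyl member, 45.9 kcal/mol, is lower than that for the cyclopropyl member, 49.6 kcal/mol.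

Turning to each transition state, charges are IAO charges and bond orders are Wiberg bond orders in the IAO basis, at B3LYP-D3(BJ)/def2-SVP. The transition state is central in both members. The varied group stands on C6. The next bond to ask about is H6-C6. The share of its change in bond order that H6-C6 has made at the transition state of the cyclopropyl member, 50%, is smaller than that at the transition state of the 4-nitrophenyl member, 58%. Then comes H6-O3, where H6 lands on the carbonyl oxygen O3: the share of its change in bond order that H6-O3 has made at the transition state of the 4-nitrophenyl member, 51%, is larger than that at the transition state of the cyclopropyl member, 42%. On the other side of the ring, the share of its change in bond order that C4-O1 has made at the transition state of the 4-nitrophenyl member, 51%, is smaller than that at the transition state of the cyclopropyl member, 62%. Inside that ring, H6-O3 and C4-O1 are about equally far along at the transition state of the 4-nitrophenyl member.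

The reacting atoms also carry charges. On the carbons, the charge on C6 at the transition state of the cyclopropyl member, -0.15 e, is more positive than that at the transition state of the 4-nitrophenyl member, -0.18 e, while the charge on C4 at the transition state of the 4-nitrophenyl member, -0.04 e, and that at the transition state of the cyclopropyl member, -0.04 e, are about the same. On the oxygens, the charge on O1 at the transition state of the 4-nitrophenyl member, -0.41 e, is more positive than that at the transition state of the cyclopropyl member, -0.46 e, and the charge on O3 at the transition state of the 4-nitrophenyl member, -0.43 e, is more positive than that at the transition state of the cyclopropyl member, -0.48 e. The step ends in the separate alkene and formic acid: the reaction energy in electronic energy between the separate, relaxed molecules of the two sides at ωB97M-V/def2-TZVP//B3LYP-D3(BJ)/def2-SVP in the gas phase for the 4-nitrophenyl member, 14.8 kcal/mol, is lower than that for the cyclopropyl member, 16.3 kcal/mol.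

And the share of C4-O1 at the transition state, does it go along with the barrier?

In this pair the lower barrier in electronic energy above the reactant at its lowest located minimum at ωB97M-V/def2-TZVP//B3LYP-D3(BJ)/def2-SVP in the gas phase goes with the smaller share of its change in bond order that C4-O1 has made at the transition state.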